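Here are your two molecules, with the groups beside their reacting atoms there to read off the drawing: `Br[C:5]([CH:8]=[C:2]=[O:10])=[O:3].C[C:6]#[CH:9]>>C[c:6]1[c:2](=[O:10])[cH:8][c:5](Br)[o:3][cH:9]1`. The step drawn here, read from left to right, is a [4+2] cycloaddition of an alpha-oxoketene with an alkyne to a 4H-pyran-4-one. What do you find on the left? `[O:10]=[C:2]=[CH:8][C:5](=[O:3])Br` is an open chain: the carbonyl carbon C5, doubly bonded to O3 and carrying bromine, is joined through C8 to the ketene carbon C2. Its partner `[CH:9]#[C:6]C` is propyne, with its triple bond between C6 and C9. And on the right? `C[c:6]1[cH:9][o:3][c:5](Br)[cH:8][c:2]1=[O:10]` is a six-membered ring with one oxygen in it. Which bonds are new there? Two bonds form, and none breaks. The new bond O3-C9 joins the carbonyl oxygen to the alkyne carbon that bears a hydrogen, and the new bond C2-C6 joins the ketene carbon to the alkyne carbon that bears the methyl group. What has changed among the old bonds? O3-C5 drops to a single bond, C8-C2 drops to a single bond, and C5-C8 rises to a double bond. C9-C6 is triple on the left and double on the right. In this class two molecules become one; a reaction energy here is the product side's energy less the reactant side's, taken between the separate, relaxed molecules of the two sides; energies, geometries and harmonic frequencies alike come from B3LYP-D3(BJ)/def2-SVP, gas phase. A correction of +5.6 kcal/mol leads from this step's reaction energy of -50.0 kcal/mol in electronic energy to -44.4 kcal/mol with zero-point energy. Zero-point energy is what vibrations hold even at absolute zero; one molecule made from two has more vibrations than the two had together. Over 22,029 computed steps of every class in which two molecules become one (up to 28 non-hydrogen atoms), the corrections have their median at +4.5 kcal/mol; +3.4 kcal/mol to +5.6 kcal/mol holds four in five; without a class to go by, the estimate is the electronic reaction energy plus 4.5 kcal/mol, give or take 1.1 kcal/mol. That margin comes from the classes counted, most of them cycloadditions, and holds less often outside them. Among 277 counted steps of this class the median correction is +5.6 kcal/mol; +5.1 kcal/mol to +6.2 kcal/mol holds four in five; this step's own correction lies inside that range. For a further step of the class: add 5.6 kcal/mol to its electronic reaction energy to obtain the one with zero-point energy; margin 0.6 kcal/mol, that range's farthest reach from its median; it is the correction's spread that the margin measures: how accurate the reaction energy is at this level is another matter. On this step, by the count of molecules alone, -50.0 kcal/mol plus 4.5 kcal/mol gives -45.5 kcal/mol, 1.1 kcal/mol from the computed -44.4 kcal/mol: inside the count's margin of 1.1 kcal/mol. With the class's median, -50.0 kcal/mol plus 5.6 kcal/mol, the estimate for this step, -44.4 kcal/mol, meets the computed value to the tenth; on this step the class's rule is the closer of the two.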